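In `[H]/N=[CH:3]\[NH:6]CO.C=[CH2:5]>>OC[NH2:6].[H]/N=[CH:3]\[CH:5]=C`, a hydroxymethyl group and one hydrogen sit on N6, and next to N6 stands C3, which bears one hydrogen and a double bond to an imine nitrogen with its own hydrogen. This step is classed by the bonds that change in it: a carbon-carbon bond forms, a hydrogen-nitrogen bond forms, a carbon-hydrogen bond breaks and a carbon-nitrogen bond breaks; the other members are steps that start from two molecules, taken from a public data set and computed anew, that share this pattern. In the steps of one class the same bonds change and the same ones share an atom; the members have at most 10 non-hydrogen atoms.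

Which molecules meet here? One is `[H]/N=[CH:3]\[NH:6]CO`, an open chain that runs from the imine nitrogen through C3 and N6 to a methylene carbon and a hydroxyl oxygen. The other is ethene, `C=[CH2:5]`, in which C5 carries H5 and one further hydrogen and is doubly bonded to a methylene end.

Which bonds change, and between which atoms? Four do. C3-C5 forms and N6-H5 forms; H5-C5 breaks and N6-C3 breaks. H5 passes from C5 to N6, and C5 takes the place of N6 on C3.

What shape do the reacting atoms take? At the saddle point, C3, N6, H5 and C5 form a ring of four atoms.

What is new in the products? In aminomethanol, `[NH2:6]CO`, N6 now bears the former H5 beside its own hydrogen and the hydroxymethyl group. In `[H]/N=[CH:3]\[CH:5]=C`, C3 now bears C5, and C5 has one hydrogen.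

Electronic energies in the gas phase, barriers from the separated molecules; both levels on geometries from B3LYP-D3(BJ)/def2-SVP. At B3LYP/def2-SVP this step's barrier is 83.8 kcal/mol, at B3LYP-D3(BJ)/def2-SVP 78.6 kcal/mol: a move by -5.2 kcal/mol. The 130 steps of its class computed alike show -6.1 kcal/mol in the median for that change, eight of ten between -7.7 kcal/mol and -4.8 kcal/mol: this step lies inside that span. For a next step computed alike expect the barrier at B3LYP-D3(BJ)/def2-SVP within 1.6 kcal/mol of its barrier at B3LYP/def2-SVP plus the class's median: it held in eight of ten or more of these steps. This step's own two misses: 5.2 kcal/mol with nothing added, 0.9 kcal/mol with the median added (77.7 kcal/mol against 78.6 kcal/mol); the second is within the allowance. This step is itself among the 130 steps counted.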